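The question is how far along its path the saddle point of this step lies, how that goes with the reaction energy, and where the step stands among its like.

The groups on and next to the reacting atoms can be read off the reaction as drawn, `CCC(=O)[C:8]1=[C:6](c2ccccc2)[CH2:7][C:4](=[O:9])[CH2:3]1>>CCC(=O)[C:8]([C:6](c1ccccc1)=[CH2:7])=[CH2:3].[C-:4]#[O+:9]`. C6 bears a phenyl group. C8 bears a propanoyl group, an ethyl chain on a ketone carbonyl, and C6 and C8 are the two ends of the double bond in the ring. C7 and C3 are methylene carbons with two hydrogens each; C7 stands next to C6, and C3 stands next to C8. C4 is the ring carbonyl carbon, it carries O9, and it lies between the two methylene carbons. The ring of the reactant `CCC(=O)[C:8]1=[C:6](c2ccccc2)[CH2:7][C:4](=[O:9])[CH2:3]1` has five carbon atoms, in the sequence C8, C6, C7, C4, C3 and back to C8. The products are the open-chain diene `C=C(C(=C)c1ccccc1)C(=O)CC` and carbon monoxide, `[C-]#[O+]`. As drawn, from left to right, this step is a cheletropic loss of carbon monoxide from a cyclic ketone to a diene.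

Two bonds break in this step: C7-C4 and C3-C4. These are the two links that tie C4 into the ring, and each runs from a methylene carbon to the same carbonyl carbon. The step makes no bond between atoms that were apart. As drawn, the two breaking bonds differ in what stands beyond the methylene carbon: the phenyl-bearing C6 beyond C7, the propanoyl-bearing C8 beyond C3. C4 departs with O9 as carbon monoxide, and C4-O9 rises to a triple bond. In the carbon chain left behind, C7-C6 rises to a double bond, C8-C3 rises to a double bond, and C6-C8 drops to a single bond. The chain of the diene runs C3, C8, C6, C7, with C3 and C7 as its two methylene ends. The phenyl group stays on C6 and the propanoyl group stays on C8, and these two atoms are the inner carbons of the diene.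

Energies are electronic, at B3LYP-D3(BJ)/def2-SVP in the gas phase, counted from the minimum at the reactant end of the path; how far a bond has come means the share made of its change in Wiberg bond order between the path's two ends. The step has a barrier of 53.5 kcal/mol and a reaction energy of +29.6 kcal/mol. The saddle point has C7-C4 at 2.18 Å (bond order 0.36) and C3-C4 at 2.09 Å (bond order 0.42). On the mean the two breaking bonds have come 60% of their way at the saddle point; the 333 steps of its class computed alike show a median of 58%, eight of ten between 56% and 60%: this step lies at the upper edge of that span, within a point of its end. Of these steps the half with a reaction energy of +28.4 kcal/mol or under has its saddle points at a median of 57%, the other half at 58%: within a point of each other: in this class the two halves do not part; this step is of the more uphill half. From class to class: of the 87 classes computed alike, the third whose median reaction energies are the most downhill (-107.9 kcal/mol to -31.5 kcal/mol) has its classes' saddle points at a median of 27%, the middle third 39%, the third at the uphill end (-9.5 kcal/mol to +39.7 kcal/mol) 51%; this step's class, at +28.4 kcal/mol, is of the last third; for related steps textbooks know this direction, the more downhill the earlier the saddle point, as the Hammond postulate. Within 2 points of the median of this step's class: there lie eight of ten or more of its steps, and so much a next step of the class has to allow for. B3LYP-D3(BJ)/def2-SVP puts this step's reaction energy too high: on the same geometries ωB97M-V/def2-TZVP gives +24.7 kcal/mol. At ωB97M-V/def2-TZVP the median reaction energy for this step's class would be about +24 kcal/mol in place of +28.4 kcal/mol.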